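Start with what hangs on the reacting atoms in the drawing: `Clc1cccc(/[CH:5]=[S+:1]/[O-:2])c1.CS[C:8]#[C:6]C>>CS[C:8]1=[C:6](C)[O:2][S:1][C@@H:5]1c1cccc(Cl)c1`. The step drawn here, read from left to right, is a 1,3-dipolar cycloaddition of a sulfine (a thiocarbonyl oxide) to an alkyne. This sulfine has two forms, and this step starts from the one with the larger group on carbon across from the oxygen; its barrier and reaction energy count from that form alone. On the sulfine `[O-:2]/[S+:1]=[CH:5]/c1cccc(Cl)c1`, carbon C5 carries one hydrogen and an aromatic ring, a phenyl ring with a chlorine at the meta position. C5 is double-bonded to S1, and S1 carries O2. As drawn, S1 has the positive formal charge and O2 the negative one. The alkyne `C[C:6]#[C:8]SC` has two different ends: C8 carries a methylthio group, attached through its sulfur, and C6 carries a plain methyl group. Two bonds form. C5-C8 joins the carbon of the sulfine to the sulfur-bearing end of the alkyne. O2-C6 joins the oxygen of the sulfine to the methyl-bearing end. C5-S1 drops to a single bond. C8-C6, a triple bond in the alkyne, is a double bond in the product `CS[C:8]1=[C:6](C)[O:2][S:1][C@@H:5]1c1cccc(Cl)c1`. That product is a neutral ring of five atoms, made up of C5, C8, C6, O2 and S1, and its only carbon with four single bonds inside the ring is C5. In the product as drawn, C5 is a stereocentre, bearing the hydrogen, the aromatic ring, S1 and C8. The barriers told here are electronic energies, all at B3LYP-D3(BJ)/def2-SVP; a solvent model enters by single points alone, on the geometries optimised in the gas phase; barriers are heights above the separated molecules. This step's barrier stands at 7.0 kcal/mol in the gas phase and at 8.7 kcal/mol in a conductor-like polarizable continuum model of toluene: the change of medium shifts the barrier by +1.7 kcal/mol. Taking the 695 counted steps of the class together, a median shift of +1.7 kcal/mol is found, and a span of +0.9 kcal/mol to +2.3 kcal/mol for eight of ten; this step, itself counted, lies within that span. When a further step of the class is taken up, the barrier in the conductor-like model of toluene is estimated as the one in the gas phase plus 1.7 kcal/mol, in most cases within 0.8 kcal/mol, the span's greatest distance from the median; the margin takes up the spread of the shift: how near a continuum model comes to a real solvent is another matter. For the step at hand, 7.0 kcal/mol plus 1.7 kcal/mol gives 8.7 kcal/mol, the very value computed in the conductor-like model of toluene, to the tenth; had nothing been added, 1.7 kcal/mol would lie between the two.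

How often such an estimate holds was counted on some computed cases of the class; for further cases it may hold less often.

A basis as small as def2-SVP describes oxidised sulfur poorly. With the geometries unchanged, a better level, ωB97M-V/def2-TZVP, gives this step a gas-phase barrier of 16.5 kcal/mol.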